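`COC/[CH:9]=[CH:2]/[CH:4]=[CH2:1].C/[CH:3]=[CH:6]/[N+](=O)[O-]`

Take the drawing first and look at what sits on the reacting atoms: C9 carries a methoxymethyl group, C1 is a methylene end, C3 carries a methyl group and C6 carries the nitro group. Here is the whole step as drawn: `COC/[CH:9]=[CH:2]/[CH:4]=[CH2:1].C/[CH:3]=[CH:6]/[N+](=O)[O-]>>COC[C@H:9]1[CH:2]=[CH:4][CH2:1][C@@H:6]([N+](=O)[O-])[C@@H:3]1C`. As drawn, from left to right, this step is a Diels-Alder reaction. This path runs through the endo transition state, with the nitro group as the reference group.

Which bonds change? You can read that off the two sides. C1-C6 and C9-C3 are the two new bonds, and they close a six-membered ring of C9, C2, C4, C1, C6 and C3. C2-C9 drops to a single bond, C1-C4 drops to a single bond, C6-C3 drops to a single bond, and C4-C2 rises to a double bond.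

How high should the climb be? The forecaster reasoned that the nitro group would pull down the empty orbital of the dienophile and narrow the frontier gap. The forecaster judged that the methyl group on C3 would blunt that effect somewhat. The methoxymethyl group was thought to be only a weak donor through its saturated linker. And what should the end of the path look like? The forecaster reasoned that two pi bonds would give way to two sigma bonds; it thought that gauche contacts among the substituents on C9, C3 and C6 would trim the energy released.

Now to the calculation: what follows is electronic energy at ωB97M-V/def2-TZVP on geometries from B3LYP-D3(BJ)/def2-SVP in the gas phase, with each barrier counted from the separated molecules, wherever nothing else is named. The saddle point comes out with an 18.1 kcal/mol barrier at ωB97M-V/def2-TZVP//B3LYP-D3(BJ)/def2-SVP in the gas phase, in electronic energy, above the separated molecules. So how did the climb compare? The blind forecast of 19.0 kcal/mol for the barrier in electronic energy above the separated molecules at ωB97M-V/def2-TZVP//B3LYP-D3(BJ)/def2-SVP in the gas phase turned out 0.9 kcal/mol too high, which counts as a hit.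

What happens when you vary the level of theory alone? Keeping the structures of the saddle point and of the minima on both sides as B3LYP-D3(BJ)/def2-SVP gave them, the barrier in electronic energy above the separated molecules in the gas phase is 10.8 kcal/mol at B3LYP-D3(BJ)/def2-SVP, 10.8 kcal/mol at B3LYP-D3(BJ)/6-31G(d), 9.5 kcal/mol at PBE0-D3(BJ)/def2-SVP, 17.2 kcal/mol at ωB97X-D/6-311+G(d,p) and 18.1 kcal/mol at ωB97M-V/def2-TZVP. Begin with the pair that shares a functional: from B3LYP-D3(BJ)/def2-SVP to B3LYP-D3(BJ)/6-31G(d)//B3LYP-D3(BJ)/def2-SVP the barrier, counted from the separated molecules, moves by 0.0 kcal/mol: the two values count as about the same; both barriers are in electronic energy in the gas phase. Now change the functional on the same basis set: with B3LYP-D3(BJ)/def2-SVP as the reference, PBE0-D3(BJ)/def2-SVP//B3LYP-D3(BJ)/def2-SVP gives a barrier, counted from the separated molecules, that is 1.3 kcal/mol lower, in electronic energy in the gas phase. And the third shift? With B3LYP-D3(BJ)/def2-SVP as the reference, ωB97X-D/6-311+G(d,p)//B3LYP-D3(BJ)/def2-SVP gives a barrier, counted from the separated molecules, that is 6.4 kcal/mol higher, in electronic energy in the gas phase.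

Where does the step lead? The calculation gives a -43.3 kcal/mol reaction energy at ωB97M-V/def2-TZVP//B3LYP-D3(BJ)/def2-SVP in the gas phase, in electronic energy, between the minima at the two ends of the path. The path ends with a -40.2 kcal/mol reaction energy at B3LYP-D3(BJ)/def2-SVP in the gas phase, in electronic energy, between the minima at the two ends of the path. The two sides show a -47.3 kcal/mol reaction energy at ωB97M-V/def2-TZVP//B3LYP-D3(BJ)/def2-SVP in the gas phase, in electronic energy, between the separate, relaxed molecules of the two sides. The blind forecast of -36.0 kcal/mol for the reaction energy in electronic energy between the separate, relaxed molecules of the two sides at ωB97M-V/def2-TZVP//B3LYP-D3(BJ)/def2-SVP in the gas phase turned out 11.3 kcal/mol too high.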